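In `O=C(C(F)(F)F)[C:2](=[CH2:6])[CH2:3][CH2:7][C:8](C(=O)C(F)(F)F)=[CH2:5]>>O=C(C(F)(F)F)[C:2]([CH2:6][CH2:5][C:8](C(=O)C(F)(F)F)=[CH2:7])=[CH2:3]`, C2 and C8 each carry a carbonyl group, and each carbonyl carbon in turn carries a trifluoromethyl group. Each of these two atoms also has a double bond to a methylene end, C6 on C2 and C5 on C8. The two halves of the molecule are tied through the methylene pair C3 and C7.

Which bonds change as drawn? C6-C5 forms between the two methylene ends, and C3-C7 breaks. C2-C3 and C7-C8 rise to double bonds, while C6-C2 and C8-C5 drop to single bonds.

The step drawn here, read from left to right, is a Cope rearrangement. The molecules on the two sides of this step are the same, though atoms have changed places: the step is degenerate.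

What shape do the reacting atoms take at the saddle point? In the calculation they form a ring of six atoms in a chair: they lie roughly as in the chair form of cyclohexane, not as in its boat form.

How high does that saddle point stand, and what does "the barrier" mean for it? One saddle point can carry several correct numbers, depending on how the count is made. Unless something else is named, barriers are counted from the reactant at its lowest located minimum and given in electronic energy, in the gas phase, at ωB97M-V/def2-TZVP//B3LYP-D3(BJ)/def2-SVP. The step faces a 27.6 kcal/mol barrier above the reactant at its lowest located minimum, in electronic energy at ωB97M-V/def2-TZVP//B3LYP-D3(BJ)/def2-SVP in the gas phase.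

What happens to that number when the geometries stay and the level of theory changes? With the saddle point and the minima on both sides kept as optimised at B3LYP-D3(BJ)/def2-SVP, the barrier in electronic energy above the reactant at its lowest located minimum in the gas phase comes to 21.2 kcal/mol at B3LYP-D3(BJ)/def2-SVP, 25.5 kcal/mol at M06-2X/def2-TZVP, 24.6 kcal/mol at ωB97X-D/def2-SVP and 27.6 kcal/mol at ωB97M-V/def2-TZVP.

Each of these levels can also be read against the level of the geometries. Set against B3LYP-D3(BJ)/def2-SVP, M06-2X/def2-TZVP//B3LYP-D3(BJ)/def2-SVP raises the barrier, counted from the reactant at its lowest located minimum, by 4.3 kcal/mol; both barriers are in electronic energy in the gas phase. The other comparison on hand uses the same geometries. Set against B3LYP-D3(BJ)/def2-SVP, ωB97X-D/def2-SVP//B3LYP-D3(BJ)/def2-SVP raises the barrier, counted from the reactant at its lowest located minimum, by 3.4 kcal/mol; both barriers are in electronic energy in the gas phase.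

And what does a surrounding medium do to the barrier? Two continuum models of one solvent come first. At B3LYP-D3(BJ)/def2-SVP, in electronic energy, a conductor-like polarizable continuum model of acetonitrile in place of the gas phase moves the barrier, counted from the reactant at its lowest located minimum, by 0.9 kcal/mol: the two values count as about the same. At B3LYP-D3(BJ)/def2-SVP, in electronic energy, the SMD (solvation model based on density) continuum model of acetonitrile in place of the gas phase lowers the barrier, counted from the reactant at its lowest located minimum, by 2.0 kcal/mol. Another solvent gets the same two models. At B3LYP-D3(BJ)/def2-SVP, in electronic energy, a conductor-like polarizable continuum model of toluene in place of the gas phase moves the barrier, counted from the reactant at its lowest located minimum, by 0.6 kcal/mol: the two values count as about the same. At B3LYP-D3(BJ)/def2-SVP, in electronic energy, the SMD (solvation model based on density) continuum model of toluene in place of the gas phase lowers the barrier, counted from the reactant at its lowest located minimum, by 1.4 kcal/mol.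

Where does the step lead?

The path shows a reaction energy of 4.5 kcal/mol between the minima at the two ends of the path, in electronic energy at B3LYP-D3(BJ)/def2-SVP in the gas phase.

The path shows a reaction energy of 5.2 kcal/mol between the minima at the two ends of the path, in electronic energy at ωB97M-V/def2-TZVP//B3LYP-D3(BJ)/def2-SVP in the gas phase.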